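`COC[C:9]#[N+:3][CH-:8]/[CH:6]=[N:1]/C`

C9-N1 is the one bond to be made, and none has to be broken, in `COC[C:9]#[N+:3][CH-:8]/[CH:6]=[N:1]/C>>COC[c:9]1[n:1](C)[cH:6][cH:8][n:3]1`. As drawn, from left to right, this step is a ring closure of a C-imidoyl nitrile ylide to an imidazole. The reactant is an open chain. C9 carries the methoxymethyl group and is triply bonded to N3, which bears the formal positive charge. N3 is joined to C8, a carbon with one hydrogen and the formal negative charge. C8 is singly bonded to C6, which has one hydrogen and a double bond to N1, and N1 carries the methyl group. C9-N1 closes the chain. C6-N1 drops to a single bond, C8-C6 rises to a double bond, and C9-N3 goes from a triple to a double bond. The product is a neutral five-membered ring of C9, N1, C6, C8 and N3, in which N1 has three single bonds, to C9, C6 and its methyl group. Measured from the reactant at its lowest located minimum, the two barriers share one level, B3LYP-D3(BJ)/def2-SVP, which also gave geometries and harmonic frequencies; the gas counts as ideal, 1 atm, 298.15 K; in this class one molecule passes through the saddle point. Zero-point energy, thermal enthalpy and entropy all change on the way up; the first two changes, and minus the temperature times the third, make the electronic barrier a free energy of activation. This step's barrier is 3.6 kcal/mol in electronic energy and 3.8 kcal/mol in free energy: a correction of +0.2 kcal/mol. +1.0 kcal/mol is the entropy term by itself: translation and nearly all rotation of the single molecule carry through to the saddle point unchanged. The corrections of 77 counted steps of the class have a median of +0.6 kcal/mol; four fifths lie from +0.1 kcal/mol to +1.2 kcal/mol; the step told here lies inside that range. With only the electronic barrier of a further step in hand: add 0.6 kcal/mol, keep 0.6 kcal/mol as margin; at least four of five counted steps lay inside. Here: 4.2 kcal/mol by the sum, 3.8 kcal/mol by the calculation: 0.4 kcal/mol apart, inside the margin.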